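I start with the drawing. The step is `C/[N+:7]([CH2-:8])=[CH:6]\C#N.C/[CH:9]=[N:3]/C>>C[N:7]1[CH2:8][N:3](C)[C@H:9](C)[C@H:6]1C#N`. On the left, N7 carries a methyl group and the positive charge. It stands between C8, a methylene end with the negative charge, and C6, which holds the cyano group. In the partner, C9 carries a methyl group and N3 carries another. C6-C9 forms. C8-N3 forms. C9-N3 drops to a single bond, and so does C6-N7. The product is a five-membered ring.

The step drawn here, read from left to right, is a 1,3-dipolar cycloaddition of an azomethine ylide to an imine.

How high is the barrier? Which kind of energy do I quote, and from which starting point do I count? I fix my terms now: the setting, unless another is named: electronic energy, ωB97M-V/def2-TZVP//B3LYP-D3(BJ)/def2-SVP, the gas phase, with a barrier measured from the separated molecules. The exo transition state carries a barrier of 3.6 kcal/mol above the separated molecules, in electronic energy at ωB97M-V/def2-TZVP//B3LYP-D3(BJ)/def2-SVP in the gas phase.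

Now I walk through the kinds of energy, one at a time. Zero-point energy is the vibrational energy that a molecule keeps even in its lowest state. With it I write a barrier of 5.8 kcal/mol above the separated molecules, in electronic energy with zero-point energy at ωB97M-V/def2-TZVP//B3LYP-D3(BJ)/def2-SVP in the gas phase. Enthalpy comes next, and I note a barrier of 5.0 kcal/mol above the separated molecules, in enthalpy at ωB97M-V/def2-TZVP//B3LYP-D3(BJ)/def2-SVP in the gas phase. Free energy is the next stop, where the calculation has a barrier of 18.8 kcal/mol above the separated molecules, in free energy (harmonic, 1 atm) at ωB97M-V/def2-TZVP//B3LYP-D3(BJ)/def2-SVP in the gas phase. I record one shift beside it: at B3LYP-D3(BJ)/def2-SVP in the gas phase, free energy (harmonic, 1 atm) in place of electronic energy raises the barrier, counted from the separated molecules, by 15.2 kcal/mol. Then the low modes get their treatment, and I move to a barrier of 19.2 kcal/mol above the separated molecules, in free energy (low modes after Grimme, 1 atm) at ωB97M-V/def2-TZVP//B3LYP-D3(BJ)/def2-SVP in the gas phase. Last comes the standard state. I take a barrier of 16.9 kcal/mol above the separated molecules, in free energy (harmonic, 1 M) at ωB97M-V/def2-TZVP//B3LYP-D3(BJ)/def2-SVP in the gas phase. With the low modes treated as well, I settle on a barrier of 17.3 kcal/mol above the separated molecules, in free energy (low modes after Grimme, 1 M) at ωB97M-V/def2-TZVP//B3LYP-D3(BJ)/def2-SVP in the gas phase.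

One question on the count remains: where do I begin? The two partners also form a complex, and that minimum is a starting point of its own. From it I write a barrier of 8.6 kcal/mol above the complex of the two partners, in electronic energy at ωB97M-V/def2-TZVP//B3LYP-D3(BJ)/def2-SVP in the gas phase. Its free-energy partner is a barrier of 11.7 kcal/mol above the complex of the two partners, in free energy (low modes after Grimme, 1 M) at ωB97M-V/def2-TZVP//B3LYP-D3(BJ)/def2-SVP in the gas phase. Now I set the two zeros side by side: counted from the complex of the two partners the barrier in electronic energy at B3LYP-D3(BJ)/def2-SVP in the gas phase is 6.1 kcal/mol higher than counted from the separated molecules. One caution: in a basis of this size each partner borrows the other's basis functions once the two are close, which lowers the complex and the transition state by a few kcal/mol against the separated molecules (basis-set superposition).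

Where does the step lead? I find a reaction energy that comes to -35.6 kcal/mol between the minima at the two ends of the path, in electronic energy at B3LYP-D3(BJ)/def2-SVP in the gas phase. I finish on a reaction energy that comes to -44.1 kcal/mol between the minima at the two ends of the path, in electronic energy at ωB97M-V/def2-TZVP//B3LYP-D3(BJ)/def2-SVP in the gas phase.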